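`Cc1ccc(/[CH:8]=[CH:3]/[CH2:1][Si:7](F)(F)F)cc1`

The single change between the two structures is the aryl group on C8: 4-methylphenyl in `Cc1ccc(/[CH:8]=[CH:3]/[CH2:1][Si:7](F)(F)F)cc1` and pentafluorophenyl in `Fc1c(F)c(F)c(/[CH:8]=[CH:3]/[CH2:1][Si:7](F)(F)F)c(F)c1F`. The first ring carries one methyl group, para to C8, and the second carries a fluorine atom on each of its five free ring positions. Everything else is shared, including the three fluorine atoms on Si7 and the chain of three carbons, C1, C3 and C8. The two reactions are `Cc1ccc(/[CH:8]=[CH:3]/[CH2:1][Si:7](F)(F)F)cc1>>Cc1ccc([C@H:8]([CH:3]=[CH2:1])[Si:7](F)(F)F)cc1` and `Fc1c(F)c(F)c(/[CH:8]=[CH:3]/[CH2:1][Si:7](F)(F)F)c(F)c1F>>Fc1c(F)c(F)c([C@H:8]([CH:3]=[CH2:1])[Si:7](F)(F)F)c(F)c1F`. In each, silicon moves along that chain from one end to the other. Si7-C8 forms and Si7-C1 breaks, while C3-C8 drops to a single bond and C1-C3 rises to a double bond. The ring thus sits directly on an atom that takes up a new bond. C1, the atom that gives up silicon, lies two bonds from C8, with C3 between them. The product has a terminal vinyl group, and its C8 bears the ring, silicon and one hydrogen.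

What does the exchange of the ring do to the barrier, and what does it do to the two silicon-carbon bonds at the saddle point? For the energies, barriers are counted from the minimum at the reactant end of the path; unless something else is named they are given in electronic energy, in the gas phase, at ωB97M-V/def2-TZVP//B3LYP-D3(BJ)/def2-SVP. From the 4-methylphenyl member to the pentafluorophenyl member the barrier in electronic energy above the minimum at the reactant end of the path at ωB97M-V/def2-TZVP//B3LYP-D3(BJ)/def2-SVP in the gas phase goes down by 1.4 kcal/mol, from 47.5 kcal/mol to 46.1 kcal/mol.

The bond to ask about at the outset is Si7-C8, on the atom that bears the changed group, and its partner in the shift is Si7-C1. How long is each at the transition state, and how far has each come? Progress along a bond needs a measure: by bond order is meant the Wiberg bond order in the IAO basis, at B3LYP-D3(BJ)/def2-SVP. Across the pair, the two members are about the same in the Si7-C8 distance, the Si7-C1 distance, the share of its change in bond order that Si7-C8 has made and the share of its change in bond order that Si7-C1 has made, all at the transition state. In the fluorinated structure the two distances can also be set against each other: Si7-C8 at the transition state of the pentafluorophenyl member, 2.20 Å, and Si7-C1, 2.21 Å, are about the same. Which of the two bonds has moved further in each member? Taken member by member, at the transition state of the 4-methylphenyl member, Si7-C1 is further along than Si7-C8, and at the transition state of the pentafluorophenyl member, Si7-C1 is further along than Si7-C8. As for its place along the path, the transition state is central in both members.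

Where does the step end? The reaction energy in electronic energy between the minima at the two ends of the path at ωB97M-V/def2-TZVP//B3LYP-D3(BJ)/def2-SVP in the gas phase for the 4-methylphenyl member, 5.3 kcal/mol, and that for the pentafluorophenyl member, 5.0 kcal/mol, are about the same.

How far does the effect on the barrier hang on the choice of method? The 4-methylphenyl ring comes with a barrier of 47.2 kcal/mol in electronic energy above the minimum at the reactant end of the path at B3LYP-D3(BJ)/def2-SVP in the gas phase for the 4-methylphenyl member. The pentafluorophenyl ring comes with a barrier of 45.3 kcal/mol in electronic energy above the minimum at the reactant end of the path at B3LYP-D3(BJ)/def2-SVP in the gas phase for the pentafluorophenyl member.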